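The forecaster could see the two drawn structures, the bonds that change, and the kind of calculation that was asked for. It could see no energy, no length and no bond order. The open compound is `C/[CH:7]=[CH:4]/[C:2](C)=[CH:1]/N`, a chain with two double bonds, an amino group on C1, a methyl group on C2 and a methyl group on C7. The product is `C[CH:7]1[CH:4]=[C:2](C)[CH:1]1N`. C1 is joined to C7, so a ring of four carbon atoms closes. In the drawings C1-C7 forms as a new bond. C2-C1 drops to a single bond, C4-C7 drops to a single bond as well, and C2-C4 rises to a double bond. Nothing in the drawings breaks.

The forecaster reasoned that the open chain gives up the conjugation of its two double bonds on closing. It reasoned further that the lone pair of the amino group would no longer reach into a double bond once C1 is saturated. The small ring was thought to cost energy of its own. The forecaster concluded that the product would lie above the open chain in energy, and that the barrier to closing should therefore stand above the barrier to the reverse opening. The methyl group on C2 was expected to count for little. In the forecaster's view the amino group could steady the twisted transition state somewhat, but it thought that this would not make up for the lost conjugation. From an energy-costing step the forecaster inferred that the transition state should look like the ring, with the two chain ends already turned toward each other. It expected the new bond to have passed the midpoint of its way from the open distance to its final length.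

Now to the geometry that the calculation gives. The reacting atoms form a ring of four atoms at the saddle point, which has a single imaginary frequency of 427i cm-1. The calculation puts C1-C7 at 2.15 Å at the transition state, and the closed ring has C1-C7 at 1.59 Å at the product end of the path. A word on terms: by bond order is meant the Wiberg bond order in the IAO basis, by charge the IAO charge, at B3LYP-D3(BJ)/def2-SVP. The calculation gives C1-C7 with a bond order of 0.52 at the transition state, beside C2-C1 with a bond order of 1.22. The other two bonds of the ring come out as C2-C4 with a bond order of 1.60 and C4-C7 with a bond order of 1.30. On the new bond's progress, C1-C7 has covered 52% of the way to its product bond order. As for the sequence, along the path the bonds change in one stage. The charges at the two chain ends can be followed too: the calculation finds a charge of -0.03 e on C1 at the reactant end of the path and a charge of -0.15 e on C7. At the saddle point it finds a charge of -0.02 e on C1 at the transition state and a charge of -0.17 e on C7.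

What remains is the height of the climb and the energy of the ring against the open chain. The convention comes with it: unless something else is named, an energy here is an electronic energy at ωB97M-V/def2-TZVP on geometries from B3LYP-D3(BJ)/def2-SVP in the gas phase, and a barrier is counted from the minimum at the reactant end of the path. According to the calculation, the same saddle point gives a barrier in electronic energy above the minimum at the reactant end of the path in the gas phase of 36.0 kcal/mol at B3LYP-D3(BJ)/def2-SVP, 37.6 kcal/mol at M06-2X/def2-TZVP and 36.3 kcal/mol at ωB97M-V/def2-TZVP. For the closing as a whole the calculation gives a reaction energy of 8.7 kcal/mol in electronic energy between the minima at the two ends of the path at ωB97M-V/def2-TZVP//B3LYP-D3(BJ)/def2-SVP in the gas phase.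

The verdicts follow, item by item. On the length of the new bond: the blind forecast of 2.15 Å for C1-C7 at the transition state came out exactly right, which counts as a hit. On the place of the saddle point along the path: the blind forecast that the transition state would be late does not hold: the saddle point is central. On the barrier: the blind forecast of 42.0 kcal/mol for the barrier in electronic energy above the minimum at the reactant end of the path at ωB97M-V/def2-TZVP//B3LYP-D3(BJ)/def2-SVP in the gas phase came out 5.7 kcal/mol too high.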